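Note to self, the step to reason through: `N#CC[N:3]=[N+:7]=[N-:9].C[C:5](C)=[CH:6]C1CC1>>C[C:5]1(C)[N:3](CC#N)[N:7]=[N:9][C@@H:6]1C1CC1`.

The forecaster thought at once that bonding at the tertiary carbon C5 would be hard going. Reading the drawing: C5 carries two methyl groups, C6 carries a cyclopropyl group and a hydrogen, and N3 carries the cyanomethyl group. The cyano group stands one methylene away from N3. N3 bonds to C5 and N9 bonds to C6, so a five-membered ring closes. C5-C6 drops to a single bond, and N3-N7 drops to a single bond.

The step drawn here, read from left to right, is a 1,3-dipolar cycloaddition of an azide to an alkene.

Partner A is `N#CC[N:3]=[N+:7]=[N-:9]`, which bears N3, N7 and N9, and partner B is `C[C:5](C)=[CH:6]C1CC1`, which bears C5 and C6.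

The forecaster reasoned that the dimethyl carbon would be the harder site to reach. It concluded that N3-C5 should be the later-forming bond of the two. It expected an asynchronous step with N9-C6 short at the transition state and N3-C5 long. For the barrier the forecaster reasoned that an unactivated alkene with this many substituents should be a reluctant partner. It judged that the cyano group would help only modestly, since a methylene would insulate it from the azide. The forecaster thought the two methyl groups and the cyclopropyl group would add to the cost. It reasoned its way to one figure for the climb from the pre-reactive complex. The forecaster judged the forming bonds against their product lengths. It pictured the azide still nearly linear at that point. It concluded that the transition state would be central.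

Now to the calculation, geometry before anything else. What kind of path connects the two ends? The path has a single stage. The saddle point on it has a single imaginary frequency of 344i cm-1. How is the motion of that mode shared out between the new bonds? Of the stretching of the two forming bonds in the imaginary mode, N3-C5 makes up 40%. Likewise, of the stretching of the two forming bonds in the imaginary mode, N9-C6 makes up 60%.

Next the two distances that define the ring closure at the saddle point. The optimised structure places N3-C5 at 2.24 Å at the transition state; the forecast of 2.40 Å for N3-C5 came out 0.16 Å too long. On the other side of the ring the geometry has N9-C6 at 2.14 Å. The forecast of 2.10 Å for N9-C6 came out 0.04 Å too short, which counts as a hit. Where these two contacts end up is worth writing down for scale. The path ends with N3-C5 at 1.48 Å at the product end of the path and N9-C6 at 1.49 Å.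

Now the electronic side of the bonds, with a definition for my later self: by bond order is meant the Wiberg bond order in the IAO basis, by charge the IAO charge, at B3LYP-D3(BJ)/def2-SVP. That gives N3-C5 with a bond order of 0.26 at the transition state and N9-C6 with a bond order of 0.36 for the two new bonds. The old bonds at the same point show N3-N7 with a bond order of 1.38, C5-C6 with a bond order of 1.48 and N7-N9 with a bond order of 2.09. How far along is each new bond? N3-C5 has made 28% of its change in bond order, and N9-C6 has made 37% of its change in bond order. On average the two forming bonds stand at 32% of their change in bond order. As for where the saddle point stands along the path, the blind forecast that the transition state would be central does not hold: this is an early transition state.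

Frontier orbitals next. Partner B offers the HOMO of partner B at -6.0 eV at B3LYP-D3(BJ)/def2-SVP, and partner A offers the LUMO of partner A at -1.6 eV at B3LYP-D3(BJ)/def2-SVP. The pairing the other way round uses the HOMO of partner A at -7.9 eV at B3LYP-D3(BJ)/def2-SVP and the LUMO of partner B at 0.6 eV at B3LYP-D3(BJ)/def2-SVP. The gap from the HOMO of partner B to the LUMO of partner A at B3LYP-D3(BJ)/def2-SVP, 4.4 eV, is smaller than the gap from the HOMO of partner A to the LUMO of partner B at B3LYP-D3(BJ)/def2-SVP, 8.5 eV. Does charge move between the partners at the transition state? Partner A has taken up 0.16 e of charge at the transition state, and partner B has given up 0.16 e of charge at the transition state.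

Energies come last. Here the level is PBE0-D3(BJ)/def2-TZVP//B3LYP-D3(BJ)/def2-SVP in the gas phase, energies are told in electronic energy and a barrier is measured from the complex of the two partners, save where something else is named. Pulling each partner into its transition-state shape has a price. The electronic distortion energy of partner B at B3LYP-D3(BJ)/def2-SVP in the gas phase, 9.5 kcal/mol, is smaller than that of partner A, 22.2 kcal/mol. Set against that stands an electronic interaction energy of -18.8 kcal/mol between the two distorted partners at the transition state at B3LYP-D3(BJ)/def2-SVP in the gas phase. Over the whole step there is a reaction energy that comes to -26.5 kcal/mol in electronic energy between the minima at the two ends of the path at PBE0-D3(BJ)/def2-TZVP//B3LYP-D3(BJ)/def2-SVP in the gas phase.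

That leaves the climb itself. From the separated molecules the calculation has a barrier that comes to 12.8 kcal/mol in electronic energy above the separated molecules at B3LYP-D3(BJ)/def2-SVP in the gas phase. From the complex of the two partners the step needs a barrier that comes to 21.9 kcal/mol in electronic energy above the complex of the two partners at PBE0-D3(BJ)/def2-TZVP//B3LYP-D3(BJ)/def2-SVP in the gas phase. The blind forecast of 22.0 kcal/mol for the barrier in electronic energy above the complex of the two partners at PBE0-D3(BJ)/def2-TZVP//B3LYP-D3(BJ)/def2-SVP in the gas phase came out 0.1 kcal/mol too high, which counts as a hit.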